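`C1COC([C:3]#[N+:9][S-:4])O1.CC(C)(C)[C:6]#[CH:2]>>CC(C)(C)[c:6]1[c:3](C2OCCO2)[n:9][s:4][cH:2]1`

`C[C:3]#[N+:9][S-:4].CC(C)(C)[C:6]#[CH:2]>>CC(C)(C)[c:6]1[c:3](C)[n:9][s:4][cH:2]1`

Read from left to right, both reactions drawn here are of one class: each is a 1,3-dipolar cycloaddition of a nitrile sulfide to an alkyne.

Both reactions share the alkyne partner, a terminal alkyne whose triple bond C6-C2 carries a tert-butyl group on C6 and a hydrogen on C2. They also share the reacting chain of the nitrile sulfide: C3 is triply bonded to N9, which carries a formal positive charge, and N9 is bonded to S4, which carries a formal negative charge. In both reactions two bonds form, C3-C6 and S4-C2, and the drawing shows no bond breaking outright. C3-N9 and C6-C2, each triple in the reactants, stand in the product as bonds of the new ring. The one group that differs sits directly on C3, an atom that gains a bond. In the 1,3-dioxolan-2-yl member, C3 carries a 1,3-dioxolan-2-yl group, attached through the ring carbon that lies between the two ring oxygens. That group is a saturated five-membered ring of two oxygen atoms and three carbon atoms. In the methyl member, C3 carries a methyl group. Each product is an isothiazole, a five-membered ring with sulfur and nitrogen adjacent. Its ring runs C3, N9, S4, C2, C6, and those atoms keep their substituents.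

The two barriers have the same kind of zero: the separated molecules; no lower barrier is named where the two lie within 1.0 kcal/mol; the barriers are given in electronic energy, all of them at B3LYP-D3(BJ)/def2-SVP; both media use one set of geometries, optimised in the gas phase. In the gas phase one finds a barrier of 8.3 kcal/mol for the 1,3-dioxolan-2-yl member and of 12.2 kcal/mol for the methyl member: the 1,3-dioxolan-2-yl member has the lower barrier, by 3.9 kcal/mol. In a conductor-like polarizable continuum model of toluene, the 1,3-dioxolan-2-yl member has a barrier of 10.0 kcal/mol and the methyl member one of 14.2 kcal/mol, a gap of 4.2 kcal/mol with the 1,3-dioxolan-2-yl member as the lower. Between the gas phase and the conductor-like model of toluene the two barriers move by +1.7 kcal/mol (the 1,3-dioxolan-2-yl member) and +2.0 kcal/mol (the methyl member): the gap (the methyl member's barrier less the 1,3-dioxolan-2-yl member's) goes from +3.9 kcal/mol to +4.2 kcal/mol and so moves by 0.3 kcal/mol. Taking the counted pairs of the class together, 383 pairs of 291 reactions, 1.2 kcal/mol is the median size of a barrier's move and 0.1 kcal/mol that of a gap's; eight of ten gaps move by 0.3 kcal/mol or less; of the 134 pairs whose gap is called in the gas phase, the order in the conductor-like model of toluene is the same in 121, the reverse in none and too close to call in 13; this pair is among those counted. When a further pair of the class is taken up, the gap in the gas phase stands for the gap in the conductor-like model of toluene, give or take 0.3 kcal/mol in eight cases of ten; a barrier by itself moves by 1.2 kcal/mol in the median, at least twice as far as a gap (0.1 kcal/mol); the 0.3 kcal/mol comes from the spread of the gaps' moves and says nothing of the error of the continuum model. This pair's gap moves by 0.3 kcal/mol, within the allowance of 0.3 kcal/mol; the 1,3-dioxolan-2-yl member has the lower barrier in the gas phase and in the conductor-like model of toluene alike: the order holds.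

How often such an estimate holds was counted on some computed cases of the class; for further cases it may hold less often.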